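Start with the left-hand partner, `CC(=O)[C:5]#[N+:2][O-:6]`. An acetyl group sits on C5, and C5 is joined by a triple bond to N2, which carries a formal positive charge and holds O6, with its formal negative charge. So the chain C5, N2, O6 has a carbon at one end and an oxygen at the other, and C5 alone bears a substituent. The other partner, `CC(C)[C:4]#[C:7]C`, has its triple bond between C4 and C7: C4 bears an isopropyl group and C7 a methyl group.

Written as one line, the step is `CC(=O)[C:5]#[N+:2][O-:6].CC(C)[C:4]#[C:7]C>>CC(=O)[c:5]1[n:2][o:6][c:7](C)[c:4]1C(C)C`. The step drawn here, read from left to right, is a 1,3-dipolar cycloaddition of a nitrile oxide to an alkyne. Two bonds form: C5-C4 joins the carbon with the acetyl group to the carbon with the isopropyl group, and O6-C7 joins the oxygen to the carbon with the methyl group. The drawn product, `CC(=O)[c:5]1[n:2][o:6][c:7](C)[c:4]1C(C)C`, has a ring of five atoms. Three of them, C5, N2 and O6, come from the left-hand partner, and the remaining two, C4 and C7, from the alkyne. The drawing leaves open where the transition state lies, how high it stands and how the two new bonds share the path.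

For the bonds, bond orders are Wiberg bond orders in the IAO basis and charges are IAO charges. For the energies, the level is B3LYP-D3(BJ)/def2-SVP in the gas phase and the energies are given in electronic energy, unless something else is named; a barrier is counted from the complex of the two partners. Where does the transition state lie? The transition state lies at 20% of the stretch of the path in which the bonds change. The atoms to look at there are C5 and C4, and O6 and C7. 20% into the stretch of the path in which the bonds change, the electronic energy at B3LYP-D3(BJ)/def2-SVP in the gas phase stands at 14.7 kcal/mol above the complex of the two partners; C5-C4 is 2.28 Å long (bond order 0.25), O6-C7 is 2.45 Å long (0.15).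

How far have the bond changes come at that point? Judged by how far the bond changes have come at the transition state, 17% on average (under 40% early, over 60% late), the transition state is early; the per cent of the stretch says where it lies on the way, which is another measure.

How high does the path stand at the transition state? The calculation finds a barrier of 14.7 kcal/mol in electronic energy above the complex of the two partners at B3LYP-D3(BJ)/def2-SVP in the gas phase. Beside that stands a barrier of 17.7 kcal/mol in electronic energy above the complex of the two partners at ωB97M-V/def2-TZVP//B3LYP-D3(BJ)/def2-SVP in the gas phase.

Do C5-C4 and O6-C7 change together or one after the other? Along the path O6-C7 lags behind C5-C4. In figures, C5-C4 reaches half of its change at 43% of the stretch of the path in which the bonds change, and O6-C7 reaches half of its change at 59% of that stretch. Along the path the bonds change in one stage.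

Now look again at the same two pairs of atoms, C5 with C4 and O6 with C7. 49% into the stretch of the path in which the bonds change, the electronic energy at B3LYP-D3(BJ)/def2-SVP in the gas phase stands at 1.3 kcal/mol above the complex of the two partners; C5-C4 is 1.88 Å long (bond order 0.71), O6-C7 is 2.16 Å long (0.44).

At 49% of that stretch the path is not yet at its end: the energy there lies 77.8 kcal/mol above the minimum at the product end of the path. The step as a whole has a reaction energy of -76.5 kcal/mol in electronic energy between the minima at the two ends of the path at B3LYP-D3(BJ)/def2-SVP in the gas phase.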